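A: Shown `C1CC2([N:7](CNC2=O)CC)CCN1CCCC(c1ccc(cc1)F)=O.C[CH2:5][Br:3]>>O=C(c1ccc(F)cc1)CCCN1CCC2(C(NC[N+:7]2([CH2:5]C)CC)=O)CC1.[Br-:3]`, the forecaster thought that charge would separate with nothing around to carry it. It reasoned that this should raise the barrier.

B: What kind of step is this?

A: The drawing shows an SN2 attack on an alkyl halide by a tertiary amine.

B: Which atoms should I watch?

A: N7 carries an ethyl group, and C5 carries a methyl group and Br3. The N7-C5 bond forms and the C5-Br3 bond breaks.

B: How did the forecaster read N7?

A: It reasoned that the ethyl group and the neighbouring spiro carbon would hinder approach to C5. It thought the methyl group on C5 would add further hindrance. It also expected the nearby amide nitrogen to lower the nucleophilicity of N7 slightly.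

B: Was anything expected to work the other way?

A: The forecaster argued that the large polarizable substrate could stabilize the developing charge internally. It then reasoned that joining two separate molecules would add a free-energy cost to the electronic barrier.

B: And the geometry it pictured?

A: The forecaster expected C5-Br3 to stretch past its normal length because charge had to separate. It expected N7-C5 to stay longer than a finished ammonium bond, with the groups around N7 preventing a shorter contact.

B: What kind of numbers do we have to set against that?

A: The source of energies and geometries is a neural network potential named OrbMol v2. Gas-phase free energy (low modes after Grimme, at 298 K and 1 atm) is meant, measured from the isolated molecules, save where noted.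

B: How high is the climb?

A: The computation finds a barrier that comes to 42.6 kcal/mol. The blind guess of 37.0 kcal/mol for the barrier ended up 5.6 kcal/mol too low. The path was followed from one starting conformer.

B: How far have the two bonds changed at the transition state?

A: GFN2-xTB yielded the Wiberg bond orders and the charges. The two changing bonds show an N7-C5 bond order of 0.36 in the transition state and a C5-Br3 bond order of 0.50.

B: What of the two reactants there?

A: The substrate has given up charge at the saddle point, and the bromoethane has taken up charge at the transition state.

B: Now the lengths, beginning with the bond that breaks.

A: For that bond, the calculation returns C5-Br3 of length 1.96 Å in the path's first minimum and C5-Br3 at 2.59 Å at the saddle point. The forecast of 2.55 Å for C5-Br3 ended up 0.04 Å too short.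

B: And the bond that forms?

A: Here the structures show N7-C5 at 1.52 Å in the path's last minimum and N7-C5 at 2.00 Å at the saddle point. The guess of 2.02 Å for N7-C5 turned out 0.02 Å too long. The potential approximates ωB97M-V with def2-TZVPD.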